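In the methoxy member, `CO/[CH:9]=[CH:1]/[CH:4]=[CH2:2].O=C1C=C(Cl)C(=O)[CH:5]=[CH:7]1>>CO[C@H:9]1[CH:1]=[CH:4][CH2:2][C@H:7]2C(=O)C=C(Cl)C(=O)[C@@H:5]12`, the diene terminus C9 carries a methoxy group, while the other terminus, C2, is a bare methylene end. On the quinone `O=C1[CH:7]=[CH:5]C(=O)C(Cl)=C1`, each atom of the reacting double bond C7-C5 has a carbonyl carbon beside it, and the chlorine sits on the ring's other carbon-carbon double bond. Two bonds form, C2-C7 and C9-C5, to give the adduct `CO[C@H:9]1[CH:1]=[CH:4][CH2:2][C@H:7]2C(=O)C=C(Cl)C(=O)[C@@H:5]12`. Along the way C1-C9, C2-C4 and C7-C5 each drop to a single bond, and C4-C1 rises to a double bond.

The methyl member, `C/[CH:9]=[CH:1]/[CH:4]=[CH2:2].O=C1C=C(Cl)C(=O)[CH:5]=[CH:7]1>>C[C@@H:9]1[CH:1]=[CH:4][CH2:2][C@@H:7]2C(=O)C=C(Cl)C(=O)[C@H:5]12`, has the same quinone and the same bonds on the list of change. The one change is the group on C9, a methyl group in place of the methoxy group, and C9 is itself an atom that takes on a new bond.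

The forecaster reasoned that the two carbonyl groups and the chlorine would pull electron density out of the quinone's alkene. The forecaster argued that the group on C9 would decide the barrier by how well it pushed electron density into the diene. The forecaster judged that a methoxy group would be a strong donor through its oxygen lone pair and that a methyl group would be only a weak donor. The forecaster concluded that the methoxy member should have the lower barrier and that the gap should be the one between a strong donor and a weak one.

Barriers are counted from the separated molecules; unless something else is named they are given in electronic energy, in the gas phase, at ωB97M-V/def2-TZVP//B3LYP-D3(BJ)/def2-SVP. The blind forecast that the methoxy member would have the lower barrier holds: the barrier in electronic energy above the separated molecules at ωB97M-V/def2-TZVP//B3LYP-D3(BJ)/def2-SVP in the gas phase for the methyl member, 10.7 kcal/mol, is higher than that for the methoxy member, 8.7 kcal/mol. On the size of the gap, the blind forecast of 4.0 kcal/mol for the gap by which the methoxy member would lie below the other, both barriers taken in electronic energy above the separated molecules at ωB97M-V/def2-TZVP//B3LYP-D3(BJ)/def2-SVP in the gas phase, came out 2.0 kcal/mol too large, which counts as a hit. The barrier in electronic energy above the separated molecules at ωB97M-V/def2-TZVP//B3LYP-D3(BJ)/def2-SVP in the gas phase of the methoxy member lies 2.0 kcal/mol below that of the methyl member.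

Both transition states are endo, with the reacting atoms in a ring of six atoms. Bond orders are Wiberg bond orders in the IAO basis, at B3LYP-D3(BJ)/def2-SVP. Attention turns to C9-C5, the forming bond at the atom that carries the changed group. The share of its change in bond order that C9-C5 has made at the transition state of the methyl member, 24%, is larger than that at the transition state of the methoxy member, 18%. Turning to the bond at the unsubstituted terminus, the two members are about the same in the mean share of their change in bond order that the two forming bonds have made and the share of its change in bond order that C2-C7 has made, all at the transition state. Each member can then be read on its own: at the transition state of the methoxy member, C2-C7 is further along than C9-C5, and C2-C7 is further along than C9-C5 at the transition state of the methyl member. The evenness of the two forming bonds comes next: the synchronicity at the transition state of the methyl member, 0.67, is larger than that at the transition state of the methoxy member, 0.52. As for the position along the path, the transition state is early in both members. Where the step ends, the reaction energy in electronic energy between the separate, relaxed molecules of the two sides at ωB97M-V/def2-TZVP//B3LYP-D3(BJ)/def2-SVP in the gas phase for the methoxy member, -40.9 kcal/mol, is higher than that for the methyl member, -42.3 kcal/mol. A second pair of barriers comes last: the barrier in electronic energy above the separated molecules at B3LYP-D3(BJ)/def2-SVP in the gas phase for the methyl member, 3.1 kcal/mol, is higher than that for the methoxy member, 0.8 kcal/mol.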